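Start with what the drawing settles. The dipole `[CH2:2]=[N+:4](C)[N-:7]C(=O)OC` has a methoxycarbonyl group on N7, a methyl group on N4 and a bare methylene end at C2. It meets the alkene `C=C(C)CO` in `COC(=O)[N-:7][N+:4](C)=[CH2:2].C[C:3](CO)=[CH2:9]>>COC(=O)[N:7]1[N:4](C)[CH2:2][C@@:3](C)(CO)[CH2:9]1`, and the new bonds are C2-C3 and N7-C9. The alkene end C9 is a methylene group, while C3 carries a methyl group in both members. The second group on C3 is the one change. In the hydroxymethyl member a carbon stands between C3 and the oxygen. In the methoxy member the alkene is `[CH2:9]=[C:3](C)OC`, the oxygen stands directly on C3, and the reaction is `COC(=O)[N-:7][N+:4](C)=[CH2:2].CO[C:3](C)=[CH2:9]>>COC(=O)[N:7]1[N:4](C)[CH2:2][C@:3](C)(OC)[CH2:9]1`. The varied group therefore sits on an atom of a forming bond.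

What should that change do? The forecaster reasoned that the methoxy group would polarize the alkene. C3 should then be the positive end and C9 the nucleophilic end. The forecaster argued that this pairing would be mismatched, with C9 facing the nucleophilic N7 and C3 facing the electrophilic C2. It expected the methoxy member to lose the conjugation between oxygen and the double bond. The forecaster thought the hydroxymethyl alkene would have no such polarization and would form its two bonds in a balanced way. The forecaster concluded that the hydroxymethyl member would have the lower barrier by a stated gap.

Now the barriers. The level is ωB97M-V/def2-TZVP//B3LYP-D3(BJ)/def2-SVP in the gas phase, the energies are given in electronic energy and a barrier is counted from the separated molecules, unless something else is named. The blind forecast that the hydroxymethyl member would have the lower barrier holds: the barrier in electronic energy above the separated molecules at ωB97M-V/def2-TZVP//B3LYP-D3(BJ)/def2-SVP in the gas phase for the hydroxymethyl member, 9.3 kcal/mol, is lower than that for the methoxy member, 15.3 kcal/mol. In the calculation, the barrier in electronic energy above the separated molecules at ωB97M-V/def2-TZVP//B3LYP-D3(BJ)/def2-SVP in the gas phase of the hydroxymethyl member lies 6.0 kcal/mol below that of the methoxy member. On the size of the gap, the blind forecast of 4.0 kcal/mol for the gap by which the hydroxymethyl member would lie below the other, both barriers taken in electronic energy above the separated molecules at ωB97M-V/def2-TZVP//B3LYP-D3(BJ)/def2-SVP in the gas phase, came out 2.0 kcal/mol too small, which counts as a hit.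

A sceptic still has to ask what differs at the two transition states. By bond order is meant the Wiberg bond order in the IAO basis, by charge the IAO charge, at B3LYP-D3(BJ)/def2-SVP. Where on the path do they stand? The transition state is early in both members. And the forming bonds and the dipole's reacting atoms? The two members are about the same in the mean share of their change in bond order that the two forming bonds have made, the charge on C2, the charge on N7 and the synchronicity, all at the transition state.

The atom to examine next is C3, the bearer of the varied group. The charge on C3 at the transition state of the methoxy member, 0.17 e, is more positive than that at the transition state of the hydroxymethyl member, -0.04 e.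

Where does each reaction end? The reaction energy in electronic energy between the separate, relaxed molecules of the two sides at ωB97M-V/def2-TZVP//B3LYP-D3(BJ)/def2-SVP in the gas phase for the methoxy member, -45.0 kcal/mol, is higher than that for the hydroxymethyl member, -54.5 kcal/mol.

And what do the barriers look like at the level of the geometries? The barrier in electronic energy above the separated molecules at B3LYP-D3(BJ)/def2-SVP in the gas phase for the methoxy member, 9.2 kcal/mol, is higher than that for the hydroxymethyl member, 2.9 kcal/mol.

That leaves C9, the other alkene carbon. The charge on C9 at the transition state of the hydroxymethyl member, -0.24 e, is more positive than that at the transition state of the methoxy member, -0.28 e.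

Does the charge on C9 go along with the barrier in this pair?

In this pair the lower barrier in electronic energy above the separated molecules at ωB97M-V/def2-TZVP//B3LYP-D3(BJ)/def2-SVP in the gas phase goes with the less negative charge on C9 at the transition state.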